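Start at the reactant end of the path, with the molecule as drawn: `CC[CH:6](CC)[CH2:2][Se@:4](C)=[O:3]`. Read it from the selenium outward. Se4 carries one methyl group and the carbon C2, and it is drawn with a double bond to O3. C2 is a methylene carbon joined to C6. C6 holds two ethyl groups and one hydrogen, H6.

The reaction as drawn takes this one molecule to two: `CC[CH:6](CC)[CH2:2][Se@:4](C)=[O:3]>>CC[C:6](CC)=[CH2:2].C[Se:4][OH:3]`. As drawn, from left to right, this step is a selenoxide syn elimination.

Now compare the two sides atom by atom. H6-O3 forms. H6-C6 breaks. C2-Se4 breaks. C6-C2 rises to a double bond, and Se4-O3 drops to a single bond. Se4 keeps its methyl group and O3, and ends up in `C[Se]O`. C2 and C6, with both ethyl groups, end up in `C=C(CC)CC`. What the drawing leaves open is where the top of the climb stands, how high it is, and how the bonds keep time with one another.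

Two conventions are needed for the numbers. Unless something else is named, an energy here is an electronic energy at B3LYP-D3(BJ)/def2-SVP in the gas phase and a barrier is counted from the minimum at the reactant end of the path. The bond orders are of Wiberg's kind, in the IAO basis.

Where on the path does the transition state lie? The transition state lies at 54% of the stretch of the path in which the bonds change. Look there at H6, on its way from C6 to O3, and at C2-Se4: at 54% of the stretch of the path in which the bonds change, the electronic energy at B3LYP-D3(BJ)/def2-SVP in the gas phase is 17.5 kcal/mol above the minimum at the reactant end of the path, with H6-O3 at 1.32 Å (bond order 0.38), H6-C6 at 1.30 Å (0.49), C2-Se4 at 2.50 Å (0.45).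

How high is the climb? In the calculation, the transition state carries a 17.5 kcal/mol barrier in electronic energy above the minimum at the reactant end of the path at B3LYP-D3(BJ)/def2-SVP in the gas phase. Beside it stands a 25.5 kcal/mol barrier in electronic energy above the minimum at the reactant end of the path at ωB97M-V/def2-TZVP//B3LYP-D3(BJ)/def2-SVP in the gas phase.

Do H6-C6 and H6-O3 change together or one after the other? Along the path H6-C6 and H6-O3 change together.

Are the three drawn bonds equally far along at the transition state? H6-O3, H6-C6 and C2-Se4 are about equally far along at the transition state.

And how far have the bond changes come by then? Judged by how far the bond changes have come at the transition state, 46% on average (under 40% early, over 60% late), the transition state is central; the per cent of the stretch says where it lies on the way, which is another measure. The path has a single stage.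

Past the transition state, look again at H6 and at C2-Se4: at 96% of the stretch of the path in which the bonds change, the electronic energy at B3LYP-D3(BJ)/def2-SVP in the gas phase is 0.3 kcal/mol above the minimum at the reactant end of the path, with H6-O3 at 0.99 Å (bond order 0.80), H6-C6 at 1.91 Å (0.06), C2-Se4 at 2.81 Å (0.09). The point at 96% of that stretch is not the path's end: its energy stands 9.8 kcal/mol above the minimum at the product end of the path. The calculation finds a reaction energy that comes to -9.5 kcal/mol in electronic energy between the minima at the two ends of the path at B3LYP-D3(BJ)/def2-SVP in the gas phase.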